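The forecaster saw two drawn structures, the bonds that change, and the method by which the answer would be obtained. It saw no energy, no length and no charge from the calculation.

What do the structures show? The reactant `C=[N:3][N:9]=[C:5]=NO` is an open chain. N3 carries a methylene group and is bonded to N9, and N9 is bonded to C5, whose other neighbour is the nitrogen that bears the hydroxyl group. In the product `[H]/[O+]=N/[C:5]1=[N:9][N:3]1[CH2-]` the new bond N3-C5 closes a ring of three atoms. The methylene carbon on N3 is drawn with a negative formal charge and the oxygen with a positive one.

How costly would this closure be? The forecaster reasoned that bending the chain at N9 into so small a ring with a double bond inside it should be expensive. It thought that N3 would be a poor nucleophile. The forecaster argued that separating charge without a surrounding medium would add to the cost. It concluded that the barrier should lie above that of ordinary cyclisations.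

Where on the path would the saddle point lie? The forecaster assumed that the product would be a high-energy species. It inferred that the transition state should be late, with the new bond largely made and its length only somewhat beyond the value in the finished ring.

Now the geometry. The optimised saddle point, where the reacting atoms form a ring of three atoms, has a single imaginary frequency of 468i cm-1 and shows N3-C5 measuring 1.64 Å at the transition state. For this distance, the forecast of 1.80 Å for N3-C5 came out 0.16 Å too long. The closed ring has N3-C5 measuring 1.38 Å at the product end of the path.

How far have the bonds come at that point? A convention is needed here: charges are IAO charges and bond orders are Wiberg bond orders in the IAO basis, at B3LYP-D3(BJ)/def2-SVP. The saddle point carries a bond order of 0.54 for N3-C5 at the transition state and a bond order of 1.40 for N9-C5. On that scale, N3-C5 has made 57% of its change in bond order, and along the path the bonds change in one stage. As to the place of the saddle point on the path, the blind forecast that the transition state would be late does not hold: the saddle point is central.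

What happens to the charges on the two atoms that join? The open chain begins with N3 with a charge of -0.16 e at the reactant end of the path and C5 with a charge of 0.33 e. The transition state has N3 with a charge of -0.01 e at the transition state and C5 with a charge of 0.40 e.

How high is the climb? For the energies, the level is ωB97M-V/def2-TZVP//B3LYP-D3(BJ)/def2-SVP in the gas phase and the energies are given in electronic energy, unless something else is named; a barrier is counted from the minimum at the reactant end of the path. The ring closure comes with a reaction energy of 28.3 kcal/mol in electronic energy between the minima at the two ends of the path at ωB97M-V/def2-TZVP//B3LYP-D3(BJ)/def2-SVP in the gas phase. The calculation finds a barrier in electronic energy above the minimum at the reactant end of the path at ωB97M-V/def2-TZVP//B3LYP-D3(BJ)/def2-SVP in the gas phase that comes to 40.1 kcal/mol. The blind forecast of 50.0 kcal/mol for the barrier in electronic energy above the minimum at the reactant end of the path at ωB97M-V/def2-TZVP//B3LYP-D3(BJ)/def2-SVP in the gas phase came out 9.9 kcal/mol too high.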